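`c1cc(/[CH:5]=[CH:3]\[O:2][CH2:7][C:4]#[CH:8])ccn1`

Six atoms, C5, C3, O2, C7, C4 and C8, make up the ring in which the bonds change in `c1cc(/[CH:5]=[CH:3]\[O:2][CH2:7][C:4]#[CH:8])ccn1>>c1cc([C@H:5]([CH:8]=[C:4]=[CH2:7])[CH:3]=[O:2])ccn1`. The step drawn here, read from left to right, is a propargyl Claisen-type [3,3]-sigmatropic rearrangement to an allene. The reactant is an enol ether that carries a propargyl group on its oxygen: O2 links C3 of the vinyl unit to C7, the methylene carbon of the propargyl group. The other vinyl carbon, C5, bears a pyridine ring, joined through the ring carbon opposite the nitrogen. The C5-C3 double bond is drawn Z, with O2 and the pyridine ring on the same side of it. At the far end of the chain, C4 and C8 form a terminal alkyne, with its hydrogen on C8. The product is a single molecule with an aldehyde and an allene, both attached to C5. The new bond on the product side is C5-C8, between the vinyl end and the alkyne end, and the bond that is gone is O2-C7. C3-O2 rises to a double bond, the carbonyl of the aldehyde, while C5-C3 drops to a single bond. C7-C4 rises to a double bond, and C4-C8 drops from a triple to a double bond. C4 is the central carbon of the allene, with C7 as its methylene end. C5 becomes a stereocentre, drawn as one enantiomer. A reaction energy here is the product side's energy less the reactant side's, taken between the reactant and the product, each at its lowest located minimum; a single level serves throughout, B3LYP-D3(BJ)/def2-SVP in the gas phase, for geometries and harmonic frequencies too; throughout this class one molecule becomes another. In electronic energy the reaction energy is -18.6 kcal/mol, with zero-point energy -19.6 kcal/mol: this step's correction comes to -1.0 kcal/mol. Every vibration keeps some energy even at absolute zero, its zero-point energy; no molecule is gained or lost here, so the correction reflects stiffer or softer vibrations, not more or fewer of them. Across all classes, over 14,077 computed steps in which one molecule becomes another (none larger than 26 non-hydrogen atoms), the corrections have their median at 0.0 kcal/mol; -0.9 kcal/mol to +1.8 kcal/mol holds four in five; for a step whose class is not counted, that gives: the electronic reaction energy as it stands, margin 1.8 kcal/mol. Set apart as this class, 197 counted steps show a median correction of -0.9 kcal/mol, with -1.2 kcal/mol to -0.3 kcal/mol for four in five; this step's own correction lies inside that range. With the class known, take 0.9 kcal/mol off a further step's electronic reaction energy to get the one with zero-point energy, with a margin of 0.6 kcal/mol, as far as that range reaches from the median; neither margin says how accurate a reaction energy is at this level: each measures the spread of the correction. Worked on this step, the rule by the count of molecules keeps -18.6 kcal/mol; computed: -19.6 kcal/mol; 1.0 kcal/mol apart, inside the count's margin of 1.8 kcal/mol. The class's rule yields -18.6 kcal/mol less 0.9 kcal/mol, that is -19.5 kcal/mol, and leaves 0.1 kcal/mol to the computed -19.6 kcal/mol: inside the class's margin of 0.6 kcal/mol; the nearer estimate is the class's.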